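Student: The same ketene-imine can hand its vinyl group to two different carbons, so what separates the two channels, and how high is each barrier?

Tutor: Begin with what the two channels share. Both have the same reactant, `[H]/[N:4]=[C:5](/[CH:2]=[C:8]=O)[CH:3]=C`. In it C5 is the imine carbon, doubly bonded to N4. C5 carries two carbon substituents: the vinyl group, attached through C3, and the ketene arm, attached through C2, which is doubly bonded to C8, the carbon that bears the oxygen. In both channels C5-C3 breaks, and in both products C5 is the middle carbon of a cumulated unit between C2 and the nitrogen. The vinyl group leaves C5 in each case. The fork lies in where C3 is bonded in the product.

In channel 2, `[H]/[N:4]=[C:5](/[CH:2]=[C:8]=O)[CH:3]=C>>C=[CH:3][C:8](=O)[CH:2]=[C:5]=[NH:4]`, C3-C8 forms. The product is one molecule, `C=[CH:3][C:8](=O)[CH:2]=[C:5]=[NH:4]`, with C8 as a ketone carbon between C3 and C2. The reacting atoms C3, C5, C2 and C8 make a ring of four atoms at the transition state.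

In channel 1, `[H]/N=[C:5](/[CH:2]=[C:8]=[O:1])[CH:3]=C>>[O+:1]#[C-:8].C=[CH:3][CH:2]=[C:5]=N`, C2-C3 forms, and in addition C2-C8 breaks. The product side has two molecules, `[C-]#[O+]` and `C=CC=C=N`.

That leaves open questions. How long are the changing bonds at each saddle point? How evenly do they share the change? How high is each barrier?

Take channel 2. Its optimised saddle point has 1.75 Å for C3-C8 and 1.83 Å for C5-C3 at the transition state of channel 2. To speak of how much of its change a bond shows, a convention is needed: the bond orders are of Wiberg's kind, in the IAO basis, at B3LYP-D3(BJ)/def2-SVP on the data set's geometries. On that measure, on average the two forming and breaking bonds stand at 55% of their change in bond order at the transition state of channel 2. How evenly the change is spread is expressed by a synchronicity of 0.89 at the transition state of channel 2.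

Now channel 1, where three bonds are made or broken. The geometry shows 1.91 Å for C2-C3 and 2.24 Å for C2-C8 and 1.60 Å for C5-C3 at the transition state of channel 1. On the share of change, on average the three forming and breaking bonds stand at 50% of their change in bond order. Which of the three stands out? In the calculation, C2-C8 is further along than C2-C3 at the transition state of channel 1, and at the transition state of channel 1, C5-C3 is less advanced than C2-C8. The bond that holds the departing carbon-oxygen unit is thus the one to watch in this picture.

Setting the two saddle points side by side: the synchronicity at the transition state of channel 1, 0.67, is smaller than that at the transition state of channel 2, 0.89. On their position between the two sides, the transition state is central in both channels.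

Now the energies, and the convention comes with them: barriers are counted from the reactant as the data set optimised it on its own; unless something else is named they are given in electronic energy, in the gas phase, at B3LYP-D3/TZVP. The energies are the RGD1 data set's own, at B3LYP-D3/TZVP; the set assigned each saddle point to its reaction with a trained classifier and reports no path followed from any of them at a DFT level; bond orders and charges are ours, at B3LYP-D3(BJ)/def2-SVP on the data set's geometries.

What do the two product sides come to? Here the reaction energy in electronic energy at B3LYP-D3/TZVP in the gas phase (between the molecules of the two sides, each as the data set optimised it on its own) on channel 2, 1.9 kcal/mol, is lower than that on channel 1, 12.2 kcal/mol.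

And the barriers? The computed result is that going from channel 1 to channel 2 lowers the barrier in electronic energy at B3LYP-D3/TZVP in the gas phase (above the reactant as the data set optimised it on its own) by 30.4 kcal/mol, from 78.3 kcal/mol to 47.9 kcal/mol. As the verdict, channel 2 has the lower barrier of the two channels told here.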